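`CC(=O)/[CH:4]=[N+:1](\C)[CH2-:7].CO[C:8](C)=[CH2:5]`

How far apart do the two barriers of this step lie, and what margin do I keep on a further step of its class?

Two bonds have to form, C4-C8 and C7-C5, and you can read both off the reaction as drawn: `CC(=O)/[CH:4]=[N+:1](\C)[CH2-:7].CO[C:8](C)=[CH2:5]>>CO[C@:8]1(C)[C@@H:4](C(C)=O)[N:1](C)[CH2:7][CH2:5]1`. As drawn, from left to right, this step is a 1,3-dipolar cycloaddition of an azomethine ylide to an alkene.

Take the two molecules in turn. In the ylide `CC(=O)/[CH:4]=[N+:1](\C)[CH2-:7]`, the middle atom N1 carries a formal positive charge and a methyl group, and it holds a double bond to C4. C4 carries one hydrogen and an acetyl group. C7, the other end of the dipole, is a methylene carbon with a formal negative charge. The alkene `CO[C:8](C)=[CH2:5]` has a methylene end, C5, and a substituted end, C8, which carries a methoxy group and a methyl group. Its C8-C5 drops to a single bond.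

The product `CO[C@@:8]1(C)[CH2:5][CH2:7][N:1](C)[C@@H:4]1C(C)=O` holds a new five-membered ring of N1, C4, C8, C5 and C7. N1 is now a neutral amine nitrogen with three single bonds, and the formal charges are gone. C4 bears its hydrogen and the acetyl group, C8 bears the methoxy and methyl groups, and each of these two carbons is a stereocentre. C5 and C7 are ring methylene carbons.

Both barriers count from the separated molecules, at B3LYP-D3(BJ)/def2-SVP, with geometries and harmonic frequencies of that level, as ideal gases at 298.15 K and 1 atm each; in this class two molecules meet at the saddle point. A free energy of activation holds more than the electronic barrier: the changes in zero-point energy and thermal enthalpy, and the entropy change times minus the temperature. A barrier of 17.8 kcal/mol in free energy stands beside this step's electronic barrier of 4.1 kcal/mol: the correction is +13.7 kcal/mol. Taken alone the entropy term amounts to +12.9 kcal/mol; joining two freely moving molecules into one unit at the saddle point trades translation and rotation for vibration. 170 steps of the class are counted: their median correction is +14.3 kcal/mol, and four of five run from +13.3 kcal/mol to +15.2 kcal/mol; this step's correction lies inside that range. The electronic barrier of a further step, raised by 14.3 kcal/mol, estimates the barrier in free energy; the margin, 1.0 kcal/mol, was enough for at least four in five counted steps. 4.1 kcal/mol plus 14.3 kcal/mol makes 18.4 kcal/mol; computed: 17.8 kcal/mol; the gap, 0.6 kcal/mol, lies inside the margin.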